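Notes to self on the bromodiene plus bromoenone cycloaddition, forecast against calculation.

What the forecaster could see: the two drawn molecules, the list of bonds that change, the level and the medium. What it could not see: any energy, any length, any bond order. To fix the names, partner A is `[CH2:1]=[CH:4]/[CH:2]=[CH:3]/Br`, which bears C1, C2, C3 and C4, and partner B is `O=C1CC[CH:9]=[C:5]1Br`, which bears C5 and C9. The whole reaction with labels is `Br/[CH:3]=[CH:2]/[CH:4]=[CH2:1].O=C1CC[CH:9]=[C:5]1Br>>O=C1CC[C@@H:9]2[C@H:3](Br)[CH:2]=[CH:4][CH2:1][C@:5]12Br`. From the drawing alone: C3 bears a bromine and C1 is the plain methylene end of the four-carbon chain. In the five-membered ring ketone, C5 bears the other bromine and sits next to the carbonyl carbon, and C9 is one position further out. C1-C5 forms and C3-C9 forms, while C4-C2 rises to a double bond. C1-C4, C2-C3 and C5-C9 each drop to a single bond. The reacting atoms make a ring of six at the transition state, and the path treated is the endo one.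

Now the forecaster's line of thought, kept short. The forecaster reasoned that the carbonyl group pulls electron density away from C9, so that C9 should be the most receptive carbon of the ring ketone. It thought that C5 would be less receptive and less open to approach, since C5 carries both the bromine and the link to the carbonyl carbon. The forecaster concluded that the pull of C9 would outweigh the bromine on C3, so that C3-C9 should be the tighter contact at the saddle point and C1-C5 the longer one. For the barrier, the forecaster argued that the two bromines around the forming ring would push it above that of an unsubstituted pair of the same type. It expected the bromine and the carbonyl group on the ring ketone to give back part of that cost. On the position of the saddle point, the forecaster judged that both new contacts would still be long and that the chain would be only partly reshaped, so that the saddle point should lie midway between the two sides.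

On to the calculated geometry, one forming bond at a time. The optimised saddle point has C3-C9 at 2.10 Å at the transition state. For this contact, the forecast of 2.15 Å for C3-C9 is 0.05 Å longer than the calculated value and counts as a hit. The other new bond appears as C1-C5 at 2.39 Å. The forecast of 2.45 Å for C1-C5 is 0.06 Å longer than the calculated value and counts as a hit. For reference on where both are heading, the finished ring has C1-C5 at 1.52 Å at the product end of the path and C3-C9 at 1.54 Å.

Next question: how high is the climb? A convention to keep in mind from here on: unless something else is named, an energy here is an electronic energy at ωB97M-V/def2-TZVP on geometries from B3LYP-D3(BJ)/def2-SVP in the gas phase, and a barrier is counted from the separated molecules. The calculation finds a 19.2 kcal/mol barrier in electronic energy above the separated molecules at ωB97M-V/def2-TZVP//B3LYP-D3(BJ)/def2-SVP in the gas phase. Set against that number, the blind forecast of 22.0 kcal/mol for the barrier in electronic energy above the separated molecules at ωB97M-V/def2-TZVP//B3LYP-D3(BJ)/def2-SVP in the gas phase lies 2.8 kcal/mol over the calculated value. The other side of the profile comes out as a reaction energy of -43.7 kcal/mol in electronic energy between the separate, relaxed molecules of the two sides at ωB97M-V/def2-TZVP//B3LYP-D3(BJ)/def2-SVP in the gas phase.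

Last question: how far along is the bonding at the saddle point? A word on definitions: the bond orders are of Wiberg's kind, in the IAO basis and the charges are IAO charges, at B3LYP-D3(BJ)/def2-SVP. Bond by bond, C3-C9 has covered 44% of the way to its product bond order at the transition state, and C1-C5 has covered 27% of the way to its product bond order. As an average, the two forming bonds have made 36% of their change in bond order on average. Concerning the place of the saddle point on the path, the blind forecast that the transition state would be central does not hold: the transition state is early.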